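Let us put the ring on the board and read it atom by atom: `C[C:9]1=[C:3](F)[CH2:6][O:8][S@@:5](=O)[CH2:7]1`. Six atoms make up the ring: S5, O8, C6, C3, C9 and C7. Sulfur S5 carries one oxygen outside the ring and is joined inside it to O8 and to C7. C6 and C7 are both methylene carbons, and each sits next to one end of the C9-C3 double bond. C3, the neighbour of C6, bears the fluorine. C9, the neighbour of C7, bears the methyl group.

Now we draw what the step does: `C[C:9]1=[C:3](F)[CH2:6][O:8][S@@:5](=O)[CH2:7]1>>C[C:9]([C:3](F)=[CH2:6])=[CH2:7].O=[S:5]=[O:8]`. C7-S5 breaks and C6-O8 breaks, and the ring opens into two molecules. Reading across the arrow, C9-C3 drops to a single bond, C7-C9 rises to a double bond, C3-C6 rises to a double bond and O8-S5 rises to a double bond. The methyl group and the fluorine stay on their carbons in the new diene, and the sulfur leaves with both its oxygens as sulfur dioxide.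

Where, then, is the fork? Both paths break the same two bonds, and they part at the shape of the transition state. One path starts from `CC1=C(F)CO[S@@](=O)C1` and goes by the name endo. The other starts from `CC1=C(F)CO[S@](=O)C1` and goes by the name exo. These two starting rings are mirror images, and either enantiomer can take either path. In each, the reacting atoms form a ring of six atoms at the transition state.

What would one expect from these drawings alone? The forecaster reasoned that the two starting rings would have equal energy and that the barrier difference would come from the two transition states. It reasoned that the sulfinyl oxygen would sit over the forming diene on the endo path. It pictured that oxygen pointing away on the exo path. To the forecaster, the endo placement would line up the lone pair on O8 with the sulfinyl group through the sulfur. It thought that the sulfur-oxygen bond would stay clear of the fluorine on C3 and the methyl on C9 there. The exo placement was thought to lose that alignment and, mistakenly, to bring the oxygen toward those ring substituents, when an exo oxygen in fact points away from them. The forecaster expected that the endo path would have the lower barrier and guessed a figure for the gap between the two.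

Unless the sentence names something else, read every energy as electronic energy at ωB97M-V/def2-TZVP on geometries from B3LYP-D3(BJ)/def2-SVP in the gas phase and every barrier as measured from the reactant at its lowest located minimum. On the order of the two paths, the blind forecast that the endo path would have the lower barrier holds: the barrier in electronic energy above the reactant at its lowest located minimum at ωB97M-V/def2-TZVP//B3LYP-D3(BJ)/def2-SVP in the gas phase on the endo path, 25.3 kcal/mol, is lower than that on the exo path, 27.6 kcal/mol. The blind forecast of 2.5 kcal/mol for the gap by which the endo path would lie below the other, both barriers taken in electronic energy above the reactant at its lowest located minimum at ωB97M-V/def2-TZVP//B3LYP-D3(BJ)/def2-SVP in the gas phase, came out 0.2 kcal/mol too large, which counts as a hit.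

The endo path is favoured over the exo path, of the paths computed. In the calculation, the barrier in electronic energy above the reactant at its lowest located minimum at ωB97M-V/def2-TZVP//B3LYP-D3(BJ)/def2-SVP in the gas phase of the exo path lies 2.3 kcal/mol above that of the endo path. And the pair of barriers on the method that gave the geometries? The barrier in electronic energy above the reactant at its lowest located minimum at B3LYP-D3(BJ)/def2-SVP in the gas phase on the exo path, 22.2 kcal/mol, is higher than that on the endo path, 21.1 kcal/mol. Both paths arrive at `C=C(C)C(=C)F` and `O=S=O`. Across the whole step, the reaction energy in electronic energy between the separate, relaxed molecules of the two sides at ωB97M-V/def2-TZVP//B3LYP-D3(BJ)/def2-SVP in the gas phase on the endo path, 7.3 kcal/mol, and that on the exo path, 7.3 kcal/mol, are about the same.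

Let us turn to the saddle points themselves, with a note for the board: charges are IAO charges and bond orders are Wiberg bond orders in the IAO basis, at B3LYP-D3(BJ)/def2-SVP. In the optimised structures, the transition state is central in both paths. The endo saddle point has 2.19 Å for C7-S5 and 1.97 Å for C6-O8 at the endo transition state. At the exo saddle point we find 2.29 Å for C7-S5 and 1.94 Å for C6-O8 at the exo transition state. Setting the two side by side, the two paths are about the same in the C6-O8 distance, the charge on C7 and the charge on C6, all at the transition state.

What of the two atoms that leave as part of sulfur dioxide? The charge on O8 at the endo transition state, -0.69 e, is more negative than that at the exo transition state, -0.66 e. The charge on S5 at the endo transition state, 1.27 e, is more positive than that at the exo transition state, 1.24 e.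

Does the C7-S5 distance at the transition state go along with the barrier here?

In this pair the lower barrier in electronic energy above the reactant at its lowest located minimum at ωB97M-V/def2-TZVP//B3LYP-D3(BJ)/def2-SVP in the gas phase goes with the shorter C7-S5 distance at the transition state.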